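`CCC(=O)c1cccc[c:9]1[O:2]/[C:4](C)=[N:5]/C>>CCC(=O)c1cccc[c:9]1[N:5](C)[C:4](C)=[O:2]`

`C/[N:5]=[C:4](\C)[O:2][c:9]1ccccc1-c1ccco1>>C[N:5]([C:4](C)=[O:2])[c:9]1ccccc1-c1ccco1`

Each of the two reactions drawn here, read from left to right, is a Chapman rearrangement.

In the propanoyl member and the 2-furyl member alike, the working part is the same: a benzene ring whose carbon C9 carries oxygen O2, and O2 is joined to C4. C4 bears a methyl group and is double-bonded to N5, and N5 bears a methyl group of its own. Each starting material is an aryl imidate with one further group on the benzene ring.

The same change is drawn in both reactions. A new bond C9-N5 forms and C9-O2 breaks, which hands the benzene ring from oxygen to nitrogen. O2-C4 rises to a double bond and C4-N5 drops to a single bond.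

The one group that differs stands on the benzene ring. In the propanoyl member it is a propanoyl group, joined through its carbonyl carbon. In the 2-furyl member it is a 2-furyl group, a five-membered ring with one oxygen, joined through the carbon beside that oxygen. Each group is attached to the ring carbon next to C9. That places it beside an atom that trades its oxygen for a nitrogen, and no bond within the group changes in the drawing.

Each product is a tertiary amide. N5 carries the benzene ring, its methyl group and C4, and C4 carries its methyl group and O2 as the carbonyl oxygen.

A gap is called only where it is larger than 1.0 kcal/mol; the geometries come from the gas phase for both media; electronic energy and the level B3LYP-D3(BJ)/def2-SVP apply to every barrier here; either member's barrier starts from the reactant at its lowest located minimum.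

In the gas phase one finds a barrier of 33.7 kcal/mol for the propanoyl member and of 39.8 kcal/mol for the 2-furyl member: the propanoyl member has the lower barrier, by 6.1 kcal/mol.

The barriers in a conductor-like polarizable continuum model of acetonitrile are 33.2 kcal/mol for the propanoyl member and 38.2 kcal/mol for the 2-furyl member; between the two lies a gap of 5.0 kcal/mol, the propanoyl member being the lower.

Between the gas phase and the conductor-like model of acetonitrile the two barriers move by -0.5 kcal/mol (the propanoyl member) and -1.6 kcal/mol (the 2-furyl member); with its sign, as the 2-furyl member's barrier less the propanoyl member's, the gap reads +6.1 kcal/mol and then +5.0 kcal/mol: a move of 1.1 kcal/mol.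

Across 178 counted pairs of 132 reactions in this class, the sizes of the moves have these medians: 2.1 kcal/mol for a barrier, 0.7 kcal/mol for a gap; for eight of ten gaps the move is 1.6 kcal/mol or less; counted over the 99 pairs whose gap is called in the gas phase: the same order in the conductor-like model of acetonitrile in 77, the other order in none, too close to call in 22; the count takes in this pair too.

If a further pair of this class is in question, the gap in the gas phase carries over to the conductor-like model of acetonitrile as it is, within 1.6 kcal/mol in eight cases of ten; a single barrier is another matter: its median move, 2.1 kcal/mol, is at least twice the gap's, 0.7 kcal/mol; these numbers leave aside how near the continuum model comes to the truth.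

The gap of this pair moves by 1.1 kcal/mol, which lies within the 1.6 kcal/mol that covers eight cases of ten; the pair's order holds: the propanoyl member has the lower barrier in the gas phase and in the conductor-like model of acetonitrile.

How often such an estimate holds was counted on some computed cases of the class; for further cases it may hold less often.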